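Start with me where the forecaster started, with a first thought on the double bond in this drawing: `O=C(C(F)(F)F)[CH:2]=[CH2:9].O=[N+]([O-])c1ccc([C:6](=[O:10])[O:5][OH:7])cc1>>O=C(C(F)(F)F)[C@H:2]1[CH2:9][O:7]1.O=[N+]([O-])c1ccc([C:6]([OH:10])=[O:5])cc1`. The step drawn here, read from left to right, is an epoxidation of an alkene by a peracid (the Prilezhaev reaction). Partner A is `[CH2:9]=[CH:2]C(=O)C(F)(F)F`, which bears C2 and C9, and partner B is `[O:10]=[C:6]([O:5][OH:7])c1ccc([N+](=O)[O-])cc1`, which bears H7, O5, C6, O7 and O10. You can read the changes off the structures: O7 bonds to both C9 and C2, the O7-O5 bond breaks, and H7 leaves O7 for O10. C2 carries a ketone carbonyl, and beyond that carbonyl stands the trifluoromethyl group.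

The forecaster reasoned that this acyl group should drain the double bond of electron density and make it a reluctant nucleophile toward electrophilic oxygen. That drain would push the barrier above that of a simple alkyl-substituted alkene. The para-nitro group on partner B should pull the other way by making O7 more electrophilic, and it should also weaken the peroxide bond. The forecaster judged that this would recover part of the loss.

Where should O7 land? The forecaster argued that C9 should hold the larger share of the occupied orbital of the alkene and that O7 should approach it more closely. C2 would lag behind next to its acyl group, and the forming C2-O7 bond should be the longer of the two new bonds. And the hydrogen? H7 was thought to move in step with the cleavage of the peroxide bond, and it should be roughly midway and still somewhat closer to O7 than to O10. The forecaster expected an electron-poor alkene to push the saddle toward products. The forming bonds would stay long and the peroxide bond only partly stretched, so the forecaster concluded that the transition state would be central.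

How high is the climb, then? What follows is electronic energy at ωB97M-V/def2-TZVP on geometries from B3LYP-D3(BJ)/def2-SVP in the gas phase, with each barrier counted from the complex of the two partners, wherever nothing else is named. The calculation arrives at a barrier of 32.4 kcal/mol at ωB97M-V/def2-TZVP//B3LYP-D3(BJ)/def2-SVP in the gas phase, in electronic energy, above the complex of the two partners. The blind forecast of 22.0 kcal/mol for the barrier in electronic energy above the complex of the two partners at ωB97M-V/def2-TZVP//B3LYP-D3(BJ)/def2-SVP in the gas phase proved 10.4 kcal/mol too low. The step as a whole comes to a reaction energy of -51.4 kcal/mol at ωB97M-V/def2-TZVP//B3LYP-D3(BJ)/def2-SVP in the gas phase, in electronic energy, between the minima at the two ends of the path.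

Now to the saddle point itself, and to the two new carbon-oxygen bonds. In the optimised structure you meet C9-O7 at 1.83 Å at the transition state and C2-O7 at 2.23 Å. The forecast of 2.15 Å for C2-O7 proved 0.08 Å too short, which counts as a hit. The finished bonds are C9-O7 at 1.43 Å at the product end of the path and C2-O7 at 1.42 Å.

What about the hydrogen on its way across? The saddle point has O7-H7 at 1.02 Å at the transition state and H7-O10 at 1.61 Å. The forecast of 1.45 Å for H7-O10 proved 0.16 Å too short. The peroxide link stands at O7-O5 at 1.42 Å at the reactant end of the path and then O7-O5 at 1.78 Å at the transition state.

How far has each bond come? The bond orders are of Wiberg's kind, in the IAO basis and the charges are IAO charges, at B3LYP-D3(BJ)/def2-SVP. Charge moves as well: partner A has given up 0.18 e of charge at the transition state, and partner B has taken up 0.18 e of charge at the transition state. On the oxygen that stays with the acid you find O5 with a charge of -0.15 e at the reactant end of the path and then O5 with a charge of -0.30 e at the transition state. Bond by bond, C9-O7 has made 48% of its change in bond order, and C2-O7 has made 27% of its change in bond order. On the peroxide and the hydrogen, O7-O5 has made 43% of its change in bond order, and H7-O10 has made 13% of its change in bond order. O7-H7 has made 12% of its change in bond order. The guess that H7 would move in step with the peroxide cleavage does not hold: the hydrogen lags behind and is still short of midway. The several forming and breaking bonds have made 29% of their change in bond order on average. The blind forecast that the transition state would be central does not hold: the transition state is early.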